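A: The bonds to settle in `CC(C)(C)[C:2]1=[CH:6][C@@H:1](C)[C:3](=[O:5])[CH2:7]1>>CC(C)(C)[C:2](/[CH:6]=[CH:1]/C)=[CH2:7].[C-:3]#[O+:5]` are C1-C3 and C7-C3, and both of them break. No bond forms between atoms that were apart.

B: Read the ring for me.

A: As drawn it has five atoms: C1, C3, C7, C2 and C6. C3 is the carbonyl carbon, doubly bonded to O5 and joined to C1 and C7. C1 carries the methyl group, C2 the tert-butyl group, and C2 and C6 share the ring's carbon-carbon double bond.

B: And once C3 has gone?

A: C1-C6 rises to a double bond and C2-C7 rises to a double bond, while C6-C2 drops to a single bond. C3 and O5 leave as carbon monoxide, with C3-O5 drawn as a triple bond.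

A: As drawn, from left to right, this step is a cheletropic loss of carbon monoxide from a cyclic ketone to a diene.

B: At which level was the saddle point found?

A: It was optimised, with the minima on both sides, at B3LYP-D3(BJ)/def2-SVP in the gas phase. Every other level here is a single point on those geometries.

B: Then the open questions are these. What does each other level do to the barrier? How high is the barrier at each? What does the reaction energy come to?

A: Energies are given in electronic energy at B3LYP-D3(BJ)/def2-SVP in the gas phase, unless something else is named, and a barrier is counted from the reactant at its lowest located minimum. Take the shifts in turn, before any barrier itself.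

B: Begin with the first of the other levels. What does it do?

A: In electronic energy in the gas phase, the change from B3LYP-D3(BJ)/def2-SVP to B3LYP/6-31G(d)//B3LYP-D3(BJ)/def2-SVP moves the barrier, counted from the reactant at its lowest located minimum, by 0.8 kcal/mol, which counts as about the same.

B: And the next one?

A: In electronic energy in the gas phase, the change from B3LYP-D3(BJ)/def2-SVP to M06-2X/6-31G(d)//B3LYP-D3(BJ)/def2-SVP raises the barrier, counted from the reactant at its lowest located minimum, by 1.9 kcal/mol.

B: Go on to the third.

A: In electronic energy in the gas phase, the change from B3LYP-D3(BJ)/def2-SVP to M06-2X/def2-TZVP//B3LYP-D3(BJ)/def2-SVP moves the barrier, counted from the reactant at its lowest located minimum, by 0.6 kcal/mol, which counts as about the same.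

B: The fourth?

A: In electronic energy in the gas phase, the change from B3LYP-D3(BJ)/def2-SVP to PBE0-D3(BJ)/def2-SVP//B3LYP-D3(BJ)/def2-SVP raises the barrier, counted from the reactant at its lowest located minimum, by 7.0 kcal/mol.

B: And the remaining one?

A: In electronic energy in the gas phase, the change from B3LYP-D3(BJ)/def2-SVP to ωB97X-D/def2-TZVP//B3LYP-D3(BJ)/def2-SVP raises the barrier, counted from the reactant at its lowest located minimum, by 5.1 kcal/mol.

B: Those are the shifts. How high is the barrier itself, level by level?

A: The barrier in electronic energy above the reactant at its lowest located minimum in the gas phase, always with the saddle point and the minima on both sides as optimised at B3LYP-D3(BJ)/def2-SVP, comes to 53.5 kcal/mol at B3LYP-D3(BJ)/def2-SVP, 52.7 kcal/mol at B3LYP/6-31G(d), 55.4 kcal/mol at M06-2X/6-31G(d), 54.1 kcal/mol at M06-2X/def2-TZVP, 60.6 kcal/mol at PBE0-D3(BJ)/def2-SVP and 58.6 kcal/mol at ωB97X-D/def2-TZVP.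

B: Now the two sides. The products are carbon monoxide and the diene `C=C(/C=C/C)C(C)(C)C`, and the reactant is `C[C@@H]1C=C(C(C)(C)C)CC1=O`. What separates them?

A: The calculation gives a reaction energy of 32.3 kcal/mol in electronic energy between the separate, relaxed molecules of the two sides at B3LYP-D3(BJ)/def2-SVP in the gas phase. Next comes a reaction energy of 27.8 kcal/mol in electronic energy between the separate, relaxed molecules of the two sides at B3LYP/6-31G(d)//B3LYP-D3(BJ)/def2-SVP in the gas phase. Then stand a reaction energy of 30.6 kcal/mol in electronic energy between the separate, relaxed molecules of the two sides at M06-2X/6-31G(d)//B3LYP-D3(BJ)/def2-SVP in the gas phase and a reaction energy of 25.8 kcal/mol in electronic energy between the separate, relaxed molecules of the two sides at M06-2X/def2-TZVP//B3LYP-D3(BJ)/def2-SVP in the gas phase. The remaining two are a reaction energy of 42.4 kcal/mol in electronic energy between the separate, relaxed molecules of the two sides at PBE0-D3(BJ)/def2-SVP//B3LYP-D3(BJ)/def2-SVP in the gas phase and a reaction energy of 30.1 kcal/mol in electronic energy between the separate, relaxed molecules of the two sides at ωB97X-D/def2-TZVP//B3LYP-D3(BJ)/def2-SVP in the gas phase.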